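Let us put both reactions on the board, one under the other. In each we have the same chain of three nitrogens, `C/[N:8]=[N+:1](\C)[N-:7]c1ccc(F)cc1`: N8 carries a methyl group, the central N1 carries a methyl group and a formal positive charge, and N7 carries the fluorophenyl ring and a formal negative charge. Its partner is a terminal alkyne, `[CH:4]#[C:6]C` in the methyl member and `[CH:4]#[C:6]C(F)(F)F` in the trifluoromethyl member. C4 bears only its hydrogen, and C6 bears the group we are changing. Two bonds form, N8-C4 and N7-C6, and the five reacting atoms close into a ring. Our one change sits directly on an atom that gains a bond.

What should that change do? The forecaster reasoned that the negative charge on N7 would make the chain react through its occupied orbital. It reasoned that the barrier should drop as the alkyne becomes poorer in electrons. The methyl group was thought to raise the empty orbital of the alkyne. The trifluoromethyl group should pull density out of the triple bond and lower that orbital. The forecaster judged that the extra size of the trifluoromethyl group beside N7 would count for less than this electronic shift. The forecaster expected the trifluoromethyl member to have the lower barrier and put a figure on the gap between the two.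

Energies are given in electronic energy at ωB97M-V/def2-TZVP//B3LYP-D3(BJ)/def2-SVP in the gas phase, unless something else is named, and a barrier is counted from the separated molecules. The blind forecast that the trifluoromethyl member would have the lower barrier holds: the barrier in electronic energy above the separated molecules at ωB97M-V/def2-TZVP//B3LYP-D3(BJ)/def2-SVP in the gas phase for the methyl member, 15.6 kcal/mol, is higher than that for the trifluoromethyl member, 8.0 kcal/mol. As for the figure, the blind forecast of 4.0 kcal/mol for the gap by which the trifluoromethyl member would lie below the other, both barriers taken in electronic energy above the separated molecules at ωB97M-V/def2-TZVP//B3LYP-D3(BJ)/def2-SVP in the gas phase, came out 3.6 kcal/mol too small. Read from one member to the other, the barrier in electronic energy above the separated molecules at ωB97M-V/def2-TZVP//B3LYP-D3(BJ)/def2-SVP in the gas phase of the methyl member lies 7.6 kcal/mol above that of the trifluoromethyl member.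

Now we look at the two transition states. By bond order is meant the Wiberg bond order in the IAO basis, by charge the IAO charge, at B3LYP-D3(BJ)/def2-SVP. The transition state is early in both members. The group stands on C6. The bond to ask about next is N7-C6. The share of its change in bond order that N7-C6 has made at the transition state of the trifluoromethyl member, 23%, is smaller than that at the transition state of the methyl member, 31%. At the other end of the new ring we have N8-C4, and beside it the charge on N8. The two members are about the same in the share of its change in bond order that N8-C4 has made and the charge on N8, all at the transition state.

Where does each step end? The reaction energy in electronic energy between the separate, relaxed molecules of the two sides at ωB97M-V/def2-TZVP//B3LYP-D3(BJ)/def2-SVP in the gas phase for the methyl member, -64.0 kcal/mol, is higher than that for the trifluoromethyl member, -69.9 kcal/mol.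

Back at the transition states, we take the reacting atoms in turn, and we start with the carbon that carries the group. The charge on C6 at the transition state of the methyl member, -0.03 e, is more positive than that at the transition state of the trifluoromethyl member, -0.15 e. N7, the atom reaching for C6, comes next. The charge on N7 at the transition state of the methyl member, -0.24 e, is more negative than that at the transition state of the trifluoromethyl member, -0.20 e. That leaves C4, the carbon with the hydrogen. The charge on C4 at the transition state of the methyl member, -0.21 e, is more negative than that at the transition state of the trifluoromethyl member, -0.13 e.

Which way does the charge on C4 go with the barrier?

In this pair the lower barrier in electronic energy above the separated molecules at ωB97M-V/def2-TZVP//B3LYP-D3(BJ)/def2-SVP in the gas phase goes with the less negative charge on C4 at the transition state.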